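Note to self, the step as drawn: `CC(=O)[C:3]#[N+:8][N-:9]C.c1coc([C:2]#[CH:1])n1>>CC(=O)[c:3]1[n:8][n:9](C)[c:2](-c2ncco2)[cH:1]1`. The forecaster reasoned that the acetyl group on C3 should pull electron density out of the dipole and lower its empty orbital. As drawn, from left to right, this step is a 1,3-dipolar cycloaddition of a nitrile imine to an alkyne. Partner A is `C[N-:9][N+:8]#[C:3]C(C)=O`, which bears C3, N8 and N9, and partner B is `[CH:1]#[C:2]c1ncco1`, which bears C1 and C2. Reading the drawing: C3 is triply bonded to N8, N8 carries the formal plus charge, and N9 carries the formal minus charge and the methyl group. C3 also carries the acetyl group. In partner B, C2 bears the oxazole ring and C1 is the end of the triple bond with its hydrogen. C3-C1 and N9-C2 are the two bonds that form, so a ring of five atoms closes, with N8 between C3 and N9.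

The forecaster expected the main interaction to pair the filled orbital of partner B with the empty orbital of partner A. The larger lobes should sit on C1 and C3, so C3-C1 was expected to be the leading contact, and N9-C2 was expected to trail. The forecaster guessed a separate distance for each contact, and it expected N9-C2 to be the longer of the two. The forecaster judged this dipole reactive and partner B not strongly deactivated, and it judged the acetyl group only moderately activating. From there the forecaster guessed a barrier above the complex of the two partners. The forecaster inferred that the transition state should be early because both forming bonds should stay long next to their final lengths and the dipole should stay nearly linear.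

Now the calculation. The path has a single stage, and the saddle point has a single imaginary frequency of 328i cm-1. Take the carbon-carbon contact: the optimised structure has C3-C1 at 2.25 Å at the transition state, against C3-C1 at 1.41 Å at the product end of the path. The blind forecast of 2.20 Å for C3-C1 at the transition state proved 0.05 Å too short, which counts as a hit. Turn to the carbon-nitrogen contact, where the saddle point has N9-C2 at 2.67 Å, against N9-C2 at 1.38 Å at the product end of the path. The blind forecast of 2.55 Å for N9-C2 at the transition state proved 0.12 Å too short, which counts as a hit. As for the motion across the saddle point, C3-C1 makes up 87% of the stretching of the two forming bonds in the imaginary mode, and N9-C2 makes up 13% of the stretching of the two forming bonds in the imaginary mode.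

A definition to keep straight: the bond orders are of Wiberg's kind, in the IAO basis and the charges are IAO charges, at B3LYP-D3(BJ)/def2-SVP. The bond order of C3-C1 at the transition state, 0.22, is larger than that of N9-C2, 0.10. Put as progress, C3-C1 stands at 16% of its change in bond order at the transition state, and N9-C2 stands at 8% of its change in bond order. Along the path C3-C1 changes before N9-C2. The two forming bonds have made 12% of their change in bond order on average at the transition state, with a synchronicity of 0.67 at the transition state. The blind forecast that the transition state would be early holds: the transition state is early.

The bonds already present in the partners belong in these notes too. Inside partner A the saddle point shows an N8-N9 bond order of 1.56 at the transition state and a C3-N8 bond order of 1.97, and inside partner B it shows a C1-C2 bond order of 2.61.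

Charge next. Partner A has given up 0.04 e of charge at the transition state, and partner B has taken up 0.04 e of charge at the transition state. At the carbon end of partner A the path opens with a charge of -0.11 e on C3 at the reactant end of the path and arrives at a charge of -0.02 e on C3 at the transition state. Across from it, the terminal alkyne carbon starts with a charge of -0.15 e on C1 at the reactant end of the path and arrives at a charge of -0.18 e on C1 at the transition state. The other pair of atoms has a charge of -0.20 e on N9 at the reactant end of the path and a charge of -0.18 e on N9 at the transition state, then a charge of -0.06 e on C2 at the reactant end of the path and a charge of -0.04 e on C2 at the transition state.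

Before any energies, one convention: unless the sentence names something else, read every energy as free energy (low modes after Grimme, 1 atm) at M06-2X/def2-TZVP on geometries from B3LYP-D3(BJ)/def2-SVP in the gas phase and every barrier as measured from the complex of the two partners. Reshaping comes first. The electronic distortion energy of partner B at B3LYP-D3(BJ)/def2-SVP in the gas phase, 2.2 kcal/mol, is smaller than that of partner A, 10.6 kcal/mol. Against that stands an electronic interaction energy of -13.4 kcal/mol between the two distorted partners at the transition state at B3LYP-D3(BJ)/def2-SVP in the gas phase. For the step from end to end, the calculation has a -104.7 kcal/mol reaction energy in free energy (low modes after Grimme, 1 atm) between the minima at the two ends of the path at M06-2X/def2-TZVP//B3LYP-D3(BJ)/def2-SVP in the gas phase. That leaves the height of the saddle point, where the computed profile has a barrier of 11.5 kcal/mol in free energy (low modes after Grimme, 1 atm) above the complex of the two partners at M06-2X/def2-TZVP//B3LYP-D3(BJ)/def2-SVP in the gas phase. The blind forecast of 16.0 kcal/mol for the barrier in free energy (low modes after Grimme, 1 atm) above the complex of the two partners at M06-2X/def2-TZVP//B3LYP-D3(BJ)/def2-SVP in the gas phase proved 4.5 kcal/mol too high.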